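`[CH:4]#[N+:7][S-:2].CC[C:6](C1CC1)=[O:8]`

Labels C4, N7, S2, C6 and O8 mark the atoms whose bonds have to be made and broken in `[CH:4]#[N+:7][S-:2].CC[C:6](C1CC1)=[O:8]>>CC[C@:6]1(C2CC2)[S:2][N:7]=[CH:4][O:8]1`. As drawn, from left to right, this step is a 1,3-dipolar cycloaddition of a nitrile sulfide to a carbonyl group. One partner is a nitrile sulfide, a chain of three heavy atoms: C4 carries one hydrogen and is triply bonded to N7, which bears the formal positive charge, and S2 at the other end bears the formal negative charge. The other partner is a ketone, with O8 as the carbonyl oxygen and an ethyl group and a cyclopropyl group on the carbonyl carbon C6. The new bond C4-O8 joins the nitrile carbon to the carbonyl oxygen, and the new bond S2-C6 joins the sulfur to the carbonyl carbon. No bond breaks outright. C4-N7 goes from a triple to a double bond, and O8-C6 drops to a single bond. The product is a five-membered ring of C6, S2, N7, C4 and O8, with no formal charges left. C6 is now a stereocentre, drawn as one of its two mirror-image forms. The geometries are those optimised in the gas phase, and a solvent model enters by single-point energies on them; the level is B3LYP-D3(BJ)/def2-SVP throughout, and the kind of energy is electronic; each barrier stands above the separated molecules. For this step a barrier of 6.9 kcal/mol in the gas phase stands beside one of 8.9 kcal/mol in a conductor-like polarizable continuum model of toluene: the change of medium shifts the barrier by +2.0 kcal/mol. Among the steps counted for the class, 52 in all, eight of ten shifts lie from +1.2 kcal/mol to +2.7 kcal/mol, around a median of +1.9 kcal/mol; this step, itself counted, lies within that span. For a further step that belongs to this class, the estimate of the barrier in the conductor-like model of toluene is the value in the gas phase plus 1.9 kcal/mol; the margin on that is 0.8 kcal/mol (so far does the span reach from its median); the margin tells how well the one medium's barrier can stand in for the other's, nothing on the continuum model's accuracy. With this step's own numbers the rule reads 6.9 kcal/mol plus 1.9 kcal/mol, or 8.8 kcal/mol; computed in the conductor-like model of toluene, the barrier is 8.9 kcal/mol, so that 0.1 kcal/mol lies between the two, inside the margin; with nothing added the gap would be 2.0 kcal/mol.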